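What happens to the barrier of a ring closure when a single group on the end of a diene is exchanged, phenyl for methoxy?

What reacts with what? The phenyl member joins the diene `C/C=C/C=C/c1ccccc1` to the aldehyde `O=CCF`, drawn with its labels as `C/[CH:7]=[CH:4]/[CH:1]=[CH:8]/c1ccccc1.FC[CH:9]=[O:3]>>C[C@@H:7]1[CH:4]=[CH:1][C@H:8](c2ccccc2)[O:3][C@@H:9]1CF`. The methoxy member keeps the same aldehyde and the same labels, with the diene `C/[CH:7]=[CH:4]/[CH:1]=[CH:8]/OC`. Two bonds form, C7-C9 and C8-O3, and the product holds a six-membered ring with O3 as its one ring oxygen. In that product C9-O3 has dropped to a single bond, C7-C4 and C1-C8 have dropped to single bonds, and C4-C1 has risen to a double bond. In both members the reacting atoms form a ring of six atoms at an endo transition state.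

Where does the change sit? The varied group stands on C8, an atom that gains a bond, the one to O3. C7, at the other end of the diene, carries a methyl group in both members, and C9 carries the fluoromethyl group. Which of the two new bonds answers to the change at the transition state, and do the charges on the reacting atoms shift? Those questions wait for the barriers.

How high are the barriers? Unless something else is named, an energy here is an electronic energy at ωB97M-V/def2-TZVP on geometries from B3LYP-D3(BJ)/def2-SVP in the gas phase and a barrier is counted from the separated molecules. For the pair in hand, from the methoxy member to the phenyl member the barrier in electronic energy above the separated molecules at ωB97M-V/def2-TZVP//B3LYP-D3(BJ)/def2-SVP in the gas phase goes up by 5.2 kcal/mol, from 15.8 kcal/mol to 21.0 kcal/mol.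

What do the two transition states look like, bond by bond? Bond orders are Wiberg bond orders in the IAO basis and charges are IAO charges, at B3LYP-D3(BJ)/def2-SVP. The bond at the varied atom is the place to begin. How far has C8-O3 come in each member? The share of its change in bond order that C8-O3 has made at the transition state of the phenyl member, 32%, is larger than that at the transition state of the methoxy member, 26%.

And C7-C9, at the other end of the diene? The two members are about the same in the share of its change in bond order that C7-C9 has made, the charge on C7 and the charge on C9, all at the transition state. Within each member, which of the two new bonds is further along? At the transition state of the methoxy member, C7-C9 is further along than C8-O3. In the other member, at the transition state of the phenyl member, C8-O3 is less advanced than C7-C9.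

What charge does the carbon bearing the varied group carry at the saddle point? The charge on C8 at the transition state of the methoxy member, 0.20 e, is more positive than that at the transition state of the phenyl member, 0.00 e.

Where does each reaction end, with the six-membered ring closed? The reaction energy in electronic energy between the separate, relaxed molecules of the two sides at ωB97M-V/def2-TZVP//B3LYP-D3(BJ)/def2-SVP in the gas phase for the methoxy member, -30.7 kcal/mol, is lower than that for the phenyl member, -26.2 kcal/mol.

What barriers does the method of the geometries give for the same two reactions? The barrier in electronic energy above the separated molecules at B3LYP-D3(BJ)/def2-SVP in the gas phase for the phenyl member, 15.9 kcal/mol, is higher than that for the methoxy member, 10.2 kcal/mol.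

The partner of C8 in the new bond is O3, the oxygen of the aldehyde. What charge does it carry at the saddle point? The charge on O3 at the transition state of the methoxy member, -0.52 e, is more negative than that at the transition state of the phenyl member, -0.48 e.

Does the charge on O3 go along with the barrier in this pair?

In this pair the lower barrier in electronic energy above the separated molecules at ωB97M-V/def2-TZVP//B3LYP-D3(BJ)/def2-SVP in the gas phase goes with the more negative charge on O3 at the transition state.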